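`CO[C:3](=O)[C@@:9]1(C)[CH:8]=[CH:4][CH:1]=[C:6]1OC(C)C>>CO[C:3](=O)[C@@H:8]1[C:9](C)=[C:6](OC(C)C)[CH:1]=[CH:4]1`

`CO[C:3](=O)[C@@:9]1(C)[CH:8]=[CH:4][CH:1]=[C:6]1CC#N>>CO[C:3](=O)[C@@H:8]1[C:9](C)=[C:6](CC#N)[CH:1]=[CH:4]1`

One class holds both reactions shown: taken from left to right as drawn, either one is a [1,5]-sigmatropic shift of an acyl group around a cyclopentadiene ring.

In the isopropoxy member and the cyanomethyl member alike, the carbons C9, C8, C4, C1 and C6 form one five-membered ring on both sides, and C3 is the carbonyl carbon of a methyl ester on both sides. On the left-hand side of each reaction stands a cyclopentadiene in which C9 is quaternary, carrying the ester group and a methyl group. On the right-hand side stands its isomer, in which C8 carries the ester group and a hydrogen, and C9 carries the methyl group alone. The right-hand side has the new bond C3-C8, and the bond C3-C9 is lost. In the ring, C9-C6 rises to a double bond and C4-C1 rises to a double bond; C8-C4 drops to a single bond and C1-C6 drops to a single bond. The one changed group stands on C6: an isopropoxy group, bonded through oxygen, in the isopropoxy member, and a cyanomethyl group, bonded through its methylene carbon, in the cyanomethyl member. C6 is an end of both C9-C6 and C1-C6, so the group sits on an atom whose bonds change, on each side. On the left-hand side, C6 is next to C9, the carbon that carries the ester group. On the right-hand side, C9 stands between C6 and C8, the carbon that carries the ester group there.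

What is compared throughout is the reaction energy at B3LYP-D3(BJ)/def2-SVP in the gas phase; a reaction energy is, for both members, the difference between the reactant and the product, each at its lowest located minimum, left-hand side subtracted from right-hand side; two reaction energies within 1.0 kcal/mol of each other are too close to call; otherwise the more negative one is named as the lower; neither kind of energy has structures of its own: structures and harmonic frequencies are those of B3LYP-D3(BJ)/def2-SVP; in the free energies the temperature is 298.15 K and each molecule is an ideal gas at 1 atm.

In electronic energy, -0.2 kcal/mol is computed as the reaction energy of the isopropoxy member, -1.3 kcal/mol as that of the cyanomethyl member, so that the cyanomethyl member lies 1.1 kcal/mol lower.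

The isopropoxy member has a reaction energy of -1.4 kcal/mol in free energy, the cyanomethyl member one of -2.7 kcal/mol; the difference comes to 1.3 kcal/mol, and the lower value belongs to the cyanomethyl member.

The cyanomethyl member's reaction energy less the isopropoxy member's equals the energy of an exchange on paper, in which the cyanomethyl member's reaction runs forwards and the isopropoxy member's backwards.

The isopropoxy member's reaction energy shifts by -1.2 kcal/mol between electronic energy and free energy; the cyanomethyl member's shifts by -1.4 kcal/mol; with its sign, the difference is -1.1 kcal/mol before and -1.3 kcal/mol after the change, 0.2 kcal/mol apart.

In this class, where 126 pairs of 121 reactions are counted, the median sizes are 0.8 kcal/mol for the shift of a reaction energy and 0.4 kcal/mol for the change of a difference; in eight pairs out of ten the change stays at 1.1 kcal/mol or less; of 60 pairs with a lower member in electronic energy, that member is still the lower in free energy in 49, the other one in none, and the call is too close in 11; that count includes this pair.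

If a further pair from the class is to be judged, estimate the difference in free energy by the one in electronic energy; eight times out of ten the two lie within 1.1 kcal/mol; the lower member stays the lower in 49 of 60 pairs that can be ranked; one reaction energy alone shifts by 0.8 kcal/mol in the median, at least double the 0.4 kcal/mol of a difference; the accuracy of the harmonic treatment is not what these counts test.

Held against that rule, this pair's difference changes by 0.2 kcal/mol, within the rule's 1.1 kcal/mol; in electronic energy as in free energy, the lower reaction energy belongs to the cyanomethyl member.

How often such an estimate holds was counted on some computed cases of the class; for further cases it may hold less often.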